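`CC/[N:7]=[C:5](\C)[N:8](C)[C:4](=O)c1ccncc1`

The two bonds at stake are C4-N7 and C4-N8, one to make and one to break, in `CC/[N:7]=[C:5](\C)[N:8](C)[C:4](=O)c1ccncc1>>CC[N:7](/[C:5](C)=[N:8]/C)[C:4](=O)c1ccncc1`. As drawn, from left to right, this step is a 1,3-shift of an acyl group between the two nitrogens of an amidine.

Reactant, atom by atom. C4 is the carbonyl carbon of the acyl group: it carries a double bond to its oxygen, a pyridine ring, and a single bond to N8. That ring is six-membered with one ring nitrogen, and it is attached through the carbon opposite that nitrogen. None of its atoms is labelled and none of its bonds is on the list of changes. N8 has three single bonds, to C4, to C5 and to a methyl group, and no hydrogen. C5 is the amidine carbon: it bears a methyl group, a single bond to N8 and a double bond to N7. N7 bears an ethyl group and that double bond to C5, and it has no hydrogen. C4 and N7 are separated by two atoms, N8 and C5. Neither structure has a formal charge anywhere.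

Now the changes, reading from left to right. C4-N7 forms and C4-N8 breaks. N8-C5 rises to a double bond and C5-N7 drops to a single bond. In the product the acyl group stands on N7, which now has three single bonds, to the ethyl group, C4 and C5, while N8 now bears its methyl group and a double bond to C5.

Both barriers count from the reactant at its lowest located minimum, at B3LYP-D3(BJ)/def2-SVP in the gas phase, with geometries and harmonic frequencies of that level; in this class one molecule passes through the saddle point. Vibrations keep half a quantum each even at absolute zero: the zero-point energy; its change on the way to the saddle point goes into the barrier. This reaction's barrier: 27.2 kcal/mol in electronic energy, 25.7 kcal/mol with zero-point energy; the correction is -1.5 kcal/mol. Four in five of 59 counted reactions of the class show a correction from -2.0 kcal/mol to -1.4 kcal/mol, median -1.7 kcal/mol. A margin of 0.3 kcal/mol around the electronic barrier less 1.7 kcal/mol took in at least four in five of these reactions: keep it for a further reaction. Here: 25.5 kcal/mol with the median correction, 25.7 kcal/mol by the calculation: 0.2 kcal/mol apart, inside the margin.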